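In the reactant `COc1ccc([C:7]2=[N:6][C@H:5](C)[CH2:1]2)cc1`, a benzene ring with a methoxy group para to the point of attachment sits on C7. C5 carries a methyl group and one hydrogen and is the drawn stereocentre, and C1 is a methylene carbon with two hydrogens. N6 carries no substituent. The molecule holds one four-membered ring, made of one nitrogen and three carbons, besides the six-membered benzene ring. Going round the small ring, C7 is doubly bonded to N6, N6 singly to C5, C5 singly to C1, and C1 singly back to C7.

The step as drawn is `COc1ccc([C:7]2=[N:6][C@H:5](C)[CH2:1]2)cc1>>COc1ccc([C:7](/[N:6]=[CH:5]\C)=[CH2:1])cc1`. The step drawn here, read from left to right, is a four-electron ring opening of a 1-azetine. Read across the arrow, C1-C5 breaks, C7-N6 drops to a single bond, C1-C7 rises to a double bond and N6-C5 rises to a double bond. On the right-hand side the same four atoms form an open chain in the sequence C1, C7, N6, C5. C1 is now a terminal methylene carbon, C7 keeps the methoxyphenyl group, and C5 keeps its methyl group and is no longer a stereocentre.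

What stays open concerns the path between these two structures: its shape, the place of its transition state, and its height. Barriers are counted from the minimum at the reactant end of the path; unless something else is named they are given in electronic energy, in the gas phase, at B3LYP-D3(BJ)/def2-SVP. Bond orders are Wiberg bond orders in the IAO basis.

In how many stages does the path run? The path has a single stage. Where does the transition state lie? The transition state comes at 45% of the stretch of the path in which the bonds change, and judged by how far the bond changes have come, the transition state is central. Where does C1-C5, the bond that breaks, reach the midpoint of its change? C1-C5 reaches half of its change at 47% of the stretch of the path in which the bonds change.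

What are the energy and the state of C1-C5 at the transition state? At 45% of the stretch of the path in which the bonds change the electronic energy at B3LYP-D3(BJ)/def2-SVP in the gas phase is 38.3 kcal/mol above the minimum at the reactant end of the path, with C1-C5 at 2.17 Å (bond order 0.54). The calculation puts the climb at a 38.3 kcal/mol barrier in electronic energy above the minimum at the reactant end of the path at B3LYP-D3(BJ)/def2-SVP in the gas phase. Beside it stands a 41.8 kcal/mol barrier in electronic energy above the minimum at the reactant end of the path at ωB97M-V/def2-TZVP//B3LYP-D3(BJ)/def2-SVP in the gas phase.

C1-C5 is again the bond to look at. At 74% of the stretch of the path in which the bonds change the electronic energy at B3LYP-D3(BJ)/def2-SVP in the gas phase is 27.7 kcal/mol above the minimum at the reactant end of the path, with C1-C5 at 2.41 Å (bond order 0.20). The point at 74% of that stretch is not the path's end: its energy stands 29.3 kcal/mol above the minimum at the product end of the path. The step has a -1.6 kcal/mol reaction energy in electronic energy between the minima at the two ends of the path at B3LYP-D3(BJ)/def2-SVP in the gas phase. This step's reaction energy is better taken from ωB97M-V/def2-TZVP, which on the same geometries gives +2.5 kcal/mol. In electronic energy the step is therefore uphill, not downhill.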